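Put yourself in the forecaster's seat. You see two structures, the bonds that change, the level, the medium and the question asked, and you see no number of the calculation. Partner A is `O=[CH:2]NO`, which bears C2 and H2, and partner B is `[CH2:8]=[C:7]=O`, which bears C7 and C8. Read the drawing with me. In partner A, C2 carries the hydrogen H2, a doubly bonded oxygen and a nitrogen with its hydroxyl group. In partner B, C8 is the methylene end and C7 carries the oxygen. In this step C2-H2 breaks, C7-H2 forms and C8-C2 forms, so the reacting atoms make a ring of four atoms at the transition state.

What did the forecaster make of this? The forecaster pictured H2 moving from C2 to C7 in a single passage with C2 bonding to C8. It reasoned that a four-centre addition with no catalyst and no polar medium should be costly. The forecaster expected the hydrogen transfer to be further along than the carbon-carbon bond formation. It expected a tight C7-H2 contact and a still open C8-C2 contact at the transition state. The forecaster reasoned that a costly climb and a strongly exothermic outcome should place the transition state centrally.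

Now you can open the calculation. How high is the climb? Keep one convention in mind for what comes: barriers are counted from the separated molecules; unless something else is named they are given in electronic energy, in the gas phase, at ωB97M-V/def2-TZVP//B3LYP-D3(BJ)/def2-SVP. What does it cost to bring the two partners into their transition-state shapes, and what comes back from their contact? The 41.8 kcal/mol of electronic energy to distort partner A, the 20.1 kcal/mol of electronic energy to distort partner B and the electronic interaction energy of -10.1 kcal/mol between them add up to the barrier of 51.8 kcal/mol in electronic energy above the separated molecules at B3LYP-D3(BJ)/def2-SVP in the gas phase. The figure to carry forward from here is a 54.4 kcal/mol barrier in electronic energy above the separated molecules at ωB97M-V/def2-TZVP//B3LYP-D3(BJ)/def2-SVP in the gas phase. The blind forecast of 38.0 kcal/mol for the barrier in electronic energy above the separated molecules at ωB97M-V/def2-TZVP//B3LYP-D3(BJ)/def2-SVP in the gas phase lies 16.4 kcal/mol under the calculated value.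

Next, the geometry. Follow H2 toward C7. The optimised structure has C7-H2 at 1.91 Å at the transition state, and the path ends with C7-H2 at 1.12 Å at the product end of the path. The blind forecast of 1.45 Å for C7-H2 at the transition state is 0.46 Å shorter than the calculated value.

And the new carbon-carbon bond? At the saddle point you find C8-C2 at 1.62 Å, and the path ends with C8-C2 at 1.52 Å at the product end of the path. The blind forecast of 2.05 Å for C8-C2 at the transition state is 0.43 Å longer than the calculated value.

What about the bond that H2 leaves? The path starts with C2-H2 at 1.12 Å at the reactant end of the path and then comes C2-H2 at 1.26 Å at the transition state.

Now look at the bonding itself: bond orders are Wiberg bond orders in the IAO basis and charges are IAO charges, at B3LYP-D3(BJ)/def2-SVP. At the saddle point the calculation counts a bond order of 0.78 for C8-C2 at the transition state, a bond order of 0.14 for C7-H2 and a bond order of 0.66 for C2-H2. How far has each bond come? C8-C2 has made 82% of its change in bond order, and C7-H2 has made 15% of its change in bond order. For the breaking bond, C2-H2 has made 25% of its change in bond order. The blind forecast that the hydrogen transfer would be further along than the carbon-carbon bond formation does not hold: the carbon-carbon bond leads. Where does that leave the saddle point as a whole? On average the three forming and breaking bonds stand at 41% of their change in bond order. The blind forecast that the transition state would be central holds: the transition state is central.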